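The bonds to be made and broken in `CC[C:6](=O)[O:4]/[CH:5]=[N:1]/c1ccc(C(C)=O)cc1>>CC[C:6](=O)[N:1](c1ccc(C(C)=O)cc1)[CH:5]=[O:4]` are N1-C6, which forms, and O4-C6, which breaks. The propanoyl group, attached through C6, starts on O4 and ends on N1. C5 stays bonded to both O4 and N1 on each side of the arrow, and its two bonds trade character: C5-N1 drops to a single bond and C5-O4 rises to a double bond. N1 keeps the aryl ring with its acetyl group, and in the product it carries three carbon groups: that ring, the propanoyl group and the formyl group built on C5.

The step drawn here, read from left to right, is a Mumm rearrangement.

How high is the barrier to this shift, and what is the energy balance of the step? The saddle point and the minima on both sides were optimised at B3LYP-D3(BJ)/def2-SVP in gas phase, and the account starts there. Energies are given in electronic energy at B3LYP-D3(BJ)/def2-SVP in the gas phase and a barrier is counted from the reactant at its lowest located minimum, unless something else is named. For this step the calculation finds a 21.8 kcal/mol barrier at B3LYP-D3(BJ)/def2-SVP in the gas phase, in electronic energy, above the reactant at its lowest located minimum. The whole step comes to a reaction energy of -12.4 kcal/mol at B3LYP-D3(BJ)/def2-SVP in the gas phase, in electronic energy, between the reactant and the product, each at its lowest located minimum.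

How far does the number differ from level to level? Each remaining level is a single point on those geometries, and the basis set stays in place for the first two of them while the functional is exchanged.

What does PBE0-D3(BJ)/def2-SVP give? Its result is a 22.5 kcal/mol barrier at PBE0-D3(BJ)/def2-SVP//B3LYP-D3(BJ)/def2-SVP in the gas phase, in electronic energy, above the reactant at its lowest located minimum. The step as a whole stands at a reaction energy of -13.0 kcal/mol at PBE0-D3(BJ)/def2-SVP//B3LYP-D3(BJ)/def2-SVP in the gas phase, in electronic energy, between the reactant and the product, each at its lowest located minimum. Set beside the starting value, from B3LYP-D3(BJ)/def2-SVP to PBE0-D3(BJ)/def2-SVP//B3LYP-D3(BJ)/def2-SVP the barrier, counted from the reactant at its lowest located minimum, moves by 0.7 kcal/mol: the two values count as about the same; both barriers are in electronic energy in the gas phase.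

The next functional brings the question to ωB97X-D/def2-SVP. The saddle point now comes with a 24.7 kcal/mol barrier at ωB97X-D/def2-SVP//B3LYP-D3(BJ)/def2-SVP in the gas phase, in electronic energy, above the reactant at its lowest located minimum. For the step as a whole there is a reaction energy of -14.1 kcal/mol at ωB97X-D/def2-SVP//B3LYP-D3(BJ)/def2-SVP in the gas phase, in electronic energy, between the reactant and the product, each at its lowest located minimum. Against the starting value, from B3LYP-D3(BJ)/def2-SVP to ωB97X-D/def2-SVP//B3LYP-D3(BJ)/def2-SVP the barrier, counted from the reactant at its lowest located minimum, rises by 2.9 kcal/mol; both barriers are in electronic energy in the gas phase.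

One question remains open: what happens when this functional is kept and the basis set is exchanged? Here the calculation arrives at a 24.2 kcal/mol barrier at ωB97X-D/def2-TZVP//B3LYP-D3(BJ)/def2-SVP in the gas phase, in electronic energy, above the reactant at its lowest located minimum. The whole step comes out with a reaction energy of -11.8 kcal/mol at ωB97X-D/def2-TZVP//B3LYP-D3(BJ)/def2-SVP in the gas phase, in electronic energy, between the reactant and the product, each at its lowest located minimum. Measured from the starting value, from B3LYP-D3(BJ)/def2-SVP to ωB97X-D/def2-TZVP//B3LYP-D3(BJ)/def2-SVP the barrier, counted from the reactant at its lowest located minimum, rises by 2.4 kcal/mol; both barriers are in electronic energy in the gas phase.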